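Read as drawn, the step `C[C@@H]1[C@@H](CO)[C@:2]2(C)[N:4]=[CH:8][C@H:1]1[N:6]=[N:5]2>>C[C@@H]1[C@@H](CO)[C:2](C)=[N:4][CH:8]=[CH:1]1.[N:6]#[N:5]` has a methyl group on C2 and a hydrogen on C1, the two bridgehead carbons of the reactant; the ring carbon next to C2 bears a hydroxymethyl group, and the one next to C1 a methyl group. The step drawn here, read from left to right, is a retro-Diels-Alder loss of dinitrogen from the bridged adduct of an azine and an alkene or allene. The reactant `C[C@@H]1[C@@H](CO)[C@:2]2(C)[N:4]=[CH:8][C@H:1]1[N:6]=[N:5]2` is a bicycle in which three bridges of two atoms each link C2 and C1. One bridge is the nitrogen pair N5 and N6, joined by a double bond, with N5 bound to C2 and N6 to C1. A second bridge holds N4 and C8, also joined by a double bond, with N4 on C2 and C8 on C1. The third bridge is the pair of substituted carbons. Both C2 and C1 are drawn as stereocentres. On the product side stand dinitrogen, `[N:6]#[N:5]`, and `C[C:2]1=[N:4][CH:8]=[CH:1][C@H](C)[C@H]1CO`, a six-membered ring with N4 as its one nitrogen. The bonds C2-N5 and N6-C1 break. N5-N6 becomes the triple bond of dinitrogen. C2-N4 rises to a double bond, C1-C8 rises to a double bond, and C8-N4 drops to a single bond. Neither C2 nor C1 is a stereocentre in the six-membered ring. Each reaction energy is the difference between the separate, relaxed molecules of the two sides: what the product side has, less what the reactant side has; the geometries, the harmonic frequencies and the energies all come from one level, B3LYP-D3(BJ)/def2-SVP in the gas phase; in this class one molecule becomes two; each species counts as an ideal gas at 1 atm, 298.15 K. This step has an electronic reaction energy of -28.7 kcal/mol; in free energy it stands at -44.6 kcal/mol: a correction of -15.9 kcal/mol. The entropy term alone comes to -13.6 kcal/mol: two molecules move and turn freely where one did, and what was vibration is now free motion; zero-point energy and thermal enthalpy make up the other -2.3 kcal/mol of the correction. Over 8,144 computed steps of every class in which one molecule becomes two (up to 24 non-hydrogen atoms), the corrections have their median at -15.1 kcal/mol; -17.1 kcal/mol to -13.3 kcal/mol holds four in five; so a step of no known class is estimated by its electronic reaction energy less 15.1 kcal/mol, with 2.0 kcal/mol as the margin. The margin is too narrow for some kinds of splitting, though, which take off about 18 kcal/mol. The 538 steps counted for this class have their median correction at -15.3 kcal/mol, and four in five of the corrections lie between -15.8 kcal/mol and -14.9 kcal/mol; this step lies under that range. Knowing the class sharpens the estimate: take 15.3 kcal/mol off the electronic reaction energy of a further step to reach the one in free energy, margin 0.5 kcal/mol (how far that range reaches from its median); the margins told here describe the correction's spread, not the reaction energy's accuracy. On this step, by the count of molecules alone, -28.7 kcal/mol less 15.1 kcal/mol gives -43.8 kcal/mol, 0.8 kcal/mol from the computed -44.6 kcal/mol: inside the count's margin of 2.0 kcal/mol. Worked with the class's median, -28.7 kcal/mol less 15.3 kcal/mol comes to -44.0 kcal/mol, 0.6 kcal/mol from the computed -44.6 kcal/mol, outside the class's margin of 0.5 kcal/mol; on this step the class's rule is the closer of the two.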